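Which bonds have to be made and broken in `CC(=O)[C:7]#[N+:2][O-:9].CN(C)[CH:1]=[CH2:8]>>CC(=O)[C:7]1=[N:2][O:9][C@H:1](N(C)C)[CH2:8]1`? The step drawn here, read from left to right, is a 1,3-dipolar cycloaddition of a nitrile oxide to an alkene. Two bonds form, C7-C8 and O9-C1, and you can read both straight off the labels. Nothing in the drawing comes apart outright. C7-N2 is a triple bond on the left and a double bond on the right, and C8-C1 drops to a single bond.

What are the two molecules? On the left you have `CC(=O)[C:7]#[N+:2][O-:9]`, the nitrile oxide. Its reacting chain runs from C7 through N2 to O9: C7 is triple-bonded to N2, N2 carries a formal positive charge and O9 a formal negative charge. C7 also bears an acetyl group, joined through its carbonyl carbon.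

And the partner? `[CH2:8]=[CH:1]N(C)C` is the alkene, with C1 and C8 joined by a double bond. C1 bears one hydrogen and a dimethylamino group, and C8 is the methylene end, with two hydrogens.

Which end meets which? As drawn, C7, the carbon end of the chain, meets the methylene end C8, and the oxygen end O9 meets C1, the carbon with the amino group. At the saddle point, C7, N2, O9, C1 and C8 form a ring of five atoms.

What is new in `CC(=O)[C:7]1=[N:2][O:9][C@H:1](N(C)C)[CH2:8]1`? You now have a neutral ring of five atoms as drawn, carrying no formal charges. C7 bears the acetyl group and a double bond to N2, and C1 now bears O9 along with its hydrogen and the dimethylamino group, as a stereocentre drawn with one configuration.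

On geometries from B3LYP-D3(BJ)/def2-SVP throughout: electronic energies in the gas phase, with barriers from the complex of the two partners. A complex of the two molecules lies 9.4 kcal/mol below them at B3LYP-D3(BJ)/def2-SVP, and the saddle point 2.0 kcal/mol below them: counted from the separated molecules the barrier would be negative, so the barriers here count from the complex. Keep basis-set superposition in mind: with a double-zeta basis, partners that sit close use each other's basis functions, so the complex and the saddle point both come out a few kcal/mol too low relative to the separated molecules. This step's barrier reads 7.4 kcal/mol at B3LYP-D3(BJ)/def2-SVP and 6.9 kcal/mol at B3LYP-D3(BJ)/def2-TZVP, a move by -0.5 kcal/mol. Of its class 1,474 steps are computed alike: for them that move has a median of +0.7 kcal/mol, and eight of ten lie between +0.1 kcal/mol and +1.2 kcal/mol: this step lies under the lower end of that span. In eight of ten or more of these steps the class's median, added to the barrier at B3LYP-D3(BJ)/def2-SVP, gave the barrier at B3LYP-D3(BJ)/def2-TZVP to within 0.6 kcal/mol: on a next step of the class computed alike allow for that much. This step's own sum, 8.1 kcal/mol, misses its barrier at B3LYP-D3(BJ)/def2-TZVP by 1.2 kcal/mol: more than the allowance; with nothing added the two barriers lie 0.5 kcal/mol apart; this step is one of the 1,474 steps counted.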